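`[BH3-:9][NH3+:8].C/[CH:3]=[N:1]/C>>[BH2:9][NH2:8].C[CH2:3][NH:1]C`

`[BH3-:9][NH3+:8].C/[N:1]=[CH:3]/c1ccncc1>>[BH2:9][NH2:8].C[NH:1][CH2:3]c1ccncc1`

Taken from left to right as drawn, each of the two reactions is a transfer of two hydrogens from an amine borane to an imine.

Both reactions use the same amine borane on the left-hand side and give the same boron-nitrogen molecule on the right-hand side. In the amine borane, B9 carries three hydrogens and a formal negative charge, and N8 carries three hydrogens and a formal positive charge. In the right-hand molecule, each of these two atoms carries two hydrogens and neither has a formal charge. The other molecule on the left, in the methyl member and in the 4-pyridyl member alike, is an imine with a methyl group on N1 and a double bond between C3 and N1. On the right stands the amine made from it, where C3-N1 drops to a single bond. The right-hand side has two bonds that the left-hand side lacks, H8-N1 and H9-C3. Two bonds of the left-hand side are gone, H8-N8 and B9-H9. The one group that is changed stands directly on C3, an atom whose bonds change, on both sides: a methyl group in the methyl member, and in the 4-pyridyl member a pyridine ring bonded through the ring carbon opposite its ring nitrogen.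

Reactants and products keep the structures optimised at B3LYP-D3(BJ)/def2-SVP, where their harmonic frequencies are computed as well; the reaction energies compared come from the single level B3LYP-D3(BJ)/def2-SVP, for the gas phase; which member has the lower, that is the more negative, reaction energy is said only for differences above 1.0 kcal/mol; either member's reaction energy is a difference between the separate, relaxed molecules of the two sides: right-hand side less left-hand side; free energy is meant at 298.15 K, with each molecule as an ideal gas at 1 atm.

For the reaction energy in electronic energy the calculation returns -26.5 kcal/mol for the methyl member and -24.8 kcal/mol for the 4-pyridyl member; the difference comes to 1.7 kcal/mol, and the lower value belongs to the methyl member.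

Taken in free energy, the reaction energy is -24.5 kcal/mol in the methyl member's case and -23.2 kcal/mol in the 4-pyridyl member's, so that the methyl member lies 1.3 kcal/mol lower.

Subtracting the methyl member's reaction energy from the 4-pyridyl member's gives the energy of a formal exchange: the 4-pyridyl member's reaction forwards, the methyl member's backwards.

The step from electronic energy to free energy changes the reaction energy of the methyl member by +2.0 kcal/mol and that of the 4-pyridyl member by +1.6 kcal/mol; the difference was +1.7 kcal/mol and becomes +1.3 kcal/mol: a change of 0.4 kcal/mol.

The count for this class covers 152 pairs built from 126 reactions: a reaction energy shifts by 2.0 kcal/mol in the median, a difference by 0.4 kcal/mol (sizes only); eight in ten differences change by 0.8 kcal/mol at most; a lower member can be named in electronic energy in 96 pairs: in free energy the same member is lower in 84, the other in none, and the call is too close in 12; the pairs counted for the class include this pair.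

Looking ahead to the next pair of this class, the difference in electronic energy is kept as the estimate in free energy, with 0.8 kcal/mol either way covering eight cases out of ten; in 84 of the 96 ranked pairs the lower member stays the same; a difference changes by 0.4 kcal/mol in the median, a reaction energy on its own shifts by 2.0 kcal/mol: at least twice as much; what is measured is the change of the kind of energy, not the error of the harmonic treatment.

In this pair the difference changes by 0.4 kcal/mol, within the rule's 0.8 kcal/mol; in electronic energy as in free energy, the lower reaction energy belongs to the methyl member.

How often such an estimate holds was counted on some computed cases of the class; for further cases it may hold less often.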